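`C[C:8](=O)[O:5]/[CH:4]=[CH:1]\[CH:3]=[N:2]\c1ccccc1F`

N2-C8 forms and O5-C8 breaks in this step: `C[C:8](=O)[O:5]/[CH:4]=[CH:1]\[CH:3]=[N:2]\c1ccccc1F>>C[C:8](=O)[N:2](c1ccccc1F)/[CH:3]=[CH:1]\[CH:4]=[O:5]`. The step drawn here, read from left to right, is a 1,5-shift of an acyl group from oxygen to nitrogen.

The reactant `C[C:8](=O)[O:5]/[CH:4]=[CH:1]\[CH:3]=[N:2]\c1ccccc1F` is an enol ester and an imine in one molecule. The acetyl group sits on O5 through C8, which also carries a methyl group and a carbonyl oxygen. O5 is bonded to C4, and three carbons in a row, C4, C1 and C3, lead from O5 to N2. Each of the three bears one hydrogen. C4 and C1 share a carbon-carbon double bond, with O5 and C3 drawn on the same side of it. C1 and C3 are joined by a single bond, and C3 and N2 by the double bond of the imine. The other substituent on N2 is a phenyl ring with a fluorine on the ring carbon next to the one bonded to N2. As drawn, that ring and its fluorine take part in no bond change, and neither do the methyl group and the carbonyl oxygen on C8.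

The acetyl group passes from one end of the chain to the other, from O5 to N2. Along the chain the double and single bonds change places: C3-C1 rises to a double bond, C1-C4 drops to a single bond, C4-O5 rises to a double bond and N2-C3 drops to a single bond. The product `C[C:8](=O)[N:2](/[CH:3]=[CH:1]\[CH:4]=[O:5])c1ccccc1F` is an amide at N2, which now bears the acetyl group, the fluorinated ring and C3. O5 is now the oxygen of an aldehyde at C4.

The geometries come from B3LYP-D3(BJ)/def2-SVP; the barriers, electronic energies in the gas phase, count from the reactant at its lowest located minimum. 13.1 kcal/mol at B3LYP-D3(BJ)/def2-SVP, 15.1 kcal/mol at B3LYP-D3(BJ)/def2-TZVP: this step's barrier moves by +2.0 kcal/mol between the two. The class's own record, 106 steps computed alike: a median move of +2.0 kcal/mol, eight of ten from +0.8 kcal/mol to +2.5 kcal/mol: this step lies inside that span. Add the class's median to a barrier at B3LYP-D3(BJ)/def2-SVP: in eight of ten or more of these steps the sum lay within 1.2 kcal/mol of the barrier at B3LYP-D3(BJ)/def2-TZVP; on a next step of the class allow for as much. On this step itself 13.1 kcal/mol with the median added gives 15.1 kcal/mol, 0.0 kcal/mol from the 15.1 kcal/mol at B3LYP-D3(BJ)/def2-TZVP: within that allowance; taken as it is, the barrier at B3LYP-D3(BJ)/def2-SVP misses that at B3LYP-D3(BJ)/def2-TZVP by 2.0 kcal/mol; this step is one of the 106 steps counted.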